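I start at the reactant end of the path. Two molecules stand there, and I write the step down as drawn: `CC(=O)[CH:5]=[N+:4]=[N-:2].CC(C)(C)[C:7]#[C:8]C>>CC(=O)[C@H:5]1[N:4]=[N:2][C:8](C)=[C:7]1C(C)(C)C`.

As drawn, from left to right, this step is a 1,3-dipolar cycloaddition of a diazo compound to an alkyne.

I take the left side atom by atom. In `CC(=O)[CH:5]=[N+:4]=[N-:2]`, C5 carries one hydrogen and the acetyl group, and it is double-bonded to N4. N4 bears the positive formal charge. N2 sits at the end of the chain and bears the negative one. In `C[C:8]#[C:7]C(C)(C)C`, C7 and C8 share a triple bond. C7 carries the tert-butyl group. C8 carries a methyl group.

Now the right side. C5 is bonded to C7, and N2 is bonded to C8. I mark those as the new bonds: C5-C7 forms, and N2-C8 forms. Nothing breaks as drawn. The chain and the alkyne carbons are now joined at both ends, so a ring of five atoms closes: C5, N4, N2, C8, C7. C5-N4 drops to a single bond. C7-C8 is triple on the left and double on the right. C5 keeps its hydrogen and its acetyl group. C7 keeps the tert-butyl group, and C8 keeps its methyl group. The formal charges are gone from the drawing on the right.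

That settles what the drawing can tell me. I want numbers now, so I fix what they mean. Bond orders are Wiberg bond orders in the IAO basis. Energies are given in electronic energy at B3LYP-D3(BJ)/def2-SVP in the gas phase and a barrier is counted from the complex of the two partners, unless something else is named.

Where does the transition state lie? The transition state comes at 34% of the stretch of the path in which the bonds change.

How high is that point? The calculation finds a barrier of 24.4 kcal/mol at B3LYP-D3(BJ)/def2-SVP in the gas phase, in electronic energy, above the complex of the two partners, and beside it stands a barrier of 26.3 kcal/mol at ωB97M-V/def2-TZVP//B3LYP-D3(BJ)/def2-SVP in the gas phase, in electronic energy, above the complex of the two partners.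

How far have the two forming bonds come there? The two forming bonds have made 28% of their change in bond order at the transition state, on average: by that measure (under 40% early, over 60% late) it is early; where it lies on the way, in per cent of the stretch, is another measure.

I walk on along the path. The atoms to watch are C5 and C7, then N2 and C8. 48% of the way along the stretch of the path in which the bonds change, the electronic energy at B3LYP-D3(BJ)/def2-SVP in the gas phase lies 21.4 kcal/mol above the complex of the two partners; C5-C7 measures 2.17 Å (bond order 0.47), N2-C8 measures 2.04 Å (0.49).

I stay with the same atoms and move on to the far part of the stretch. 98% of the way along that stretch, the energy lies at -25.8 kcal/mol; C5-C7 measures 1.61 Å (bond order 0.95), N2-C8 measures 1.52 Å (1.02).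

At 98% of that stretch the path is not yet at its end: the energy there lies 10.6 kcal/mol above the minimum at the product end of the path. The whole step carries a reaction energy of -36.4 kcal/mol at B3LYP-D3(BJ)/def2-SVP in the gas phase, in electronic energy, between the minima at the two ends of the path.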